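`COC(OC)[C:3]1=[C:9](Cl)[CH2:7][N:5]=[N:4][CH2:1]1>>COC(OC)[C:3]([C:9](Cl)=[CH2:7])=[CH2:1].[N:5]#[N:4]`

`C[Si](C)(C)[C:3]1=[C:9](Cl)[CH2:7][N:5]=[N:4][CH2:1]1>>C[Si](C)(C)[C:3]([C:9](Cl)=[CH2:7])=[CH2:1].[N:5]#[N:4]`

The pair shown is made of two reactions of a single class: each time, from left to right as drawn, a retro-Diels-Alder loss of dinitrogen from a 3,6-dihydropyridazine to a diene.

One change separates the two structures: the group on C3 is dimethoxymethyl in the dimethoxymethyl member and trimethylsilyl in the trimethylsilyl member. Left-hand side, each time: one molecule, a six-membered ring containing two neighbouring nitrogen atoms. Going round it by label: C1, C3, C9, C7, N5, N4. Right-hand side, each time: two molecules, an open-chain diene and dinitrogen. The bond changes are the same in both members. Two bonds break, C7-N5 and C1-N4, and with them the ring is gone. C3-C1 rises to a double bond. C7-C9 rises to a double bond. N4-N5 rises to a triple bond, and that pair of atoms leaves as the dinitrogen molecule. C9-C3 drops to a single bond, the link between the two double bonds of the diene. Now the group's position, which is C3 on both sides: a ring carbon on the left, a diene carbon on the right. That puts it directly on an atom whose bonds change, C3-C1 and C9-C3 both. It is also next to C1, which loses its bond to N4, and two bonds away from C7, which loses its bond to N5.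

Lower means further towards the negative; at 1.0 kcal/mol or less apart, two reaction energies are too close to call; either member's reaction energy is a difference between the separate, relaxed molecules of the two sides: right-hand side less left-hand side; reactants and products keep their gas-phase structures, and the solvent model is applied to these in a single-point calculation; the level B3LYP-D3(BJ)/def2-SVP and electronic energy are common to the four reaction energies.

In the gas phase the dimethoxymethyl member shows a reaction energy of -28.1 kcal/mol, the trimethylsilyl member one of -27.6 kcal/mol; the two differ by 0.5 kcal/mol: too close to call.

In a conductor-like polarizable continuum model of acetonitrile, -25.4 kcal/mol is computed as the reaction energy of the dimethoxymethyl member, -24.1 kcal/mol as that of the trimethylsilyl member, so that the dimethoxymethyl member lies 1.3 kcal/mol lower.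

The difference, the trimethylsilyl member's reaction energy less the dimethoxymethyl member's, is what a formal exchange would cost or give: the trimethylsilyl member's reaction forwards together with the dimethoxymethyl member's backwards.

The dimethoxymethyl member's reaction energy shifts by +2.7 kcal/mol between the gas phase and the conductor-like model of acetonitrile; the trimethylsilyl member's shifts by +3.5 kcal/mol: the difference goes from +0.5 kcal/mol to +1.3 kcal/mol, a change of 0.8 kcal/mol.

The count for this class covers 315 pairs built from 253 reactions: 0.4 kcal/mol is the median size of a difference's change, 3.2 kcal/mol that of a reaction energy's shift; in eight pairs out of ten the change is 0.8 kcal/mol or less; for the 240 pairs that can be ranked in the gas phase, the ranking in the conductor-like model of acetonitrile is the same in 221, reversed in 1 and too close to call in 18; the pairs counted for the class include this pair.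

Looking ahead to the next pair of this class, take the difference in the conductor-like model of acetonitrile to be its value in the gas phase: within 0.8 kcal/mol of that value eight times out of ten; the lower member stays the lower in 221 of 240 pairs that can be ranked; a difference changes by 0.4 kcal/mol in the median, a reaction energy on its own shifts by 3.2 kcal/mol: at least twice as much; agreement between the two settings is counted; the accuracy of the continuum model is a separate matter.

This pair's own difference changes by 0.8 kcal/mol between the two settings, within the rule's 0.8 kcal/mol; and a ranking is possible in the conductor-like model of acetonitrile (the dimethoxymethyl member lower) but not in the gas phase.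

How often such an estimate holds was counted on some computed cases of the class; for further cases it may hold less often.

The gas-phase reaction energies are better taken from ωB97M-V/def2-TZVP, which on the same geometries gives -33.9 kcal/mol for the dimethoxymethyl member and -33.8 kcal/mol for the trimethylsilyl member.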